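In the reaction as drawn, an acetyl group sits directly on one reacting carbon and an ethyl group directly on another, while the remaining reacting carbon carries a hydrogen: `CC(=O)[C:4]#[N+:2][O-:7].CC[C:6]#[CH:9]>>CC[c:6]1[c:4](C(C)=O)[n:2][o:7][cH:9]1`. The step drawn here, read from left to right, is a 1,3-dipolar cycloaddition of a nitrile oxide to an alkyne.

The nitrile oxide, `CC(=O)[C:4]#[N+:2][O-:7]`, offers a chain of three reacting atoms: C4, N2 and O7. C4 is triply bonded to N2. N2 carries the formal positive charge. O7 is singly bonded to N2 and carries the formal negative charge. Beyond N2, C4 has one substituent, the acetyl group, joined through its carbonyl carbon. The carbonyl group therefore stands right beside a reacting atom, though none of its own bonds changes in the drawn equation.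

The alkyne, `CC[C:6]#[CH:9]`, offers its two triply bonded carbons, C6 and C9. C6 bears the ethyl group, joined through a methylene carbon. C9 bears a hydrogen, and this places the triple bond at the end of the chain.

Two bonds form between the molecules. C4-C6 joins the acetyl-bearing carbon to the ethyl-bearing carbon. O7-C9 joins the oxygen to the carbon that bears the hydrogen. C4-N2 and C6-C9, both triple as drawn on the left, stand as bonds of a ring on the right.

The product, `CC[c:6]1[cH:9][o:7][n:2][c:4]1C(C)=O`, holds a new five-membered ring built from C4, C6, C9, O7 and N2. In it, C4 bears the acetyl group, C6 the ethyl group and C9 its hydrogen, and N2 and O7 carry no formal charge.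

Gas phase, electronic energies, barriers from the separated molecules; the geometries come from B3LYP-D3(BJ)/def2-SVP. This step's barrier is 8.6 kcal/mol at B3LYP-D3(BJ)/def2-SVP and 11.2 kcal/mol at B3LYP-D3(BJ)/def2-TZVP: it moves by +2.6 kcal/mol. Among the 111 steps of its class computed alike the median move is +2.8 kcal/mol; between +2.2 kcal/mol and +3.8 kcal/mol lie eight of ten: this step lies inside that span. What to allow for on a next step of this class computed alike: 1.0 kcal/mol around the barrier at B3LYP-D3(BJ)/def2-SVP with the class's median added, as in eight of ten or more of these steps. On this step itself 8.6 kcal/mol with the median added gives 11.4 kcal/mol, 0.2 kcal/mol from the 11.2 kcal/mol at B3LYP-D3(BJ)/def2-TZVP: within that allowance; with nothing added the two barriers lie 2.6 kcal/mol apart; this step is one of the 111 steps counted.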